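The case under discussion is the step `C1CC1[N+:1](=[CH2:9])[O-:7].COC(OC)[C:5]#[CH:3]>>COC(OC)[C:5]1=[CH:3][CH2:9][N:1](C2CC2)[O:7]1`. The step drawn here, read from left to right, is a 1,3-dipolar cycloaddition of a nitrone to an alkyne. On the left, N1 carries a cyclopropyl group, is joined by a double bond to the methylene end C9, and has O7 as its third neighbour. As drawn, N1 holds a formal positive charge and O7 a formal negative one. C9 carries two hydrogens and nothing else beyond N1. The alkyne partner is unsymmetrical: C3 carries a hydrogen, while C5 carries a carbon that bears two methoxy groups and one hydrogen. The methoxy groups therefore stand on the atom next to C5 and on no reacting atom. Both substituents remain in place across the arrow: the cyclopropyl group on N1, the carbon with its two methoxy groups on C5.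

Reading the drawing from left to right, two bonds form, C9-C3 and O7-C5. C9-N1 drops to a single bond. C3-C5 is drawn triple on the left and double on the right. The product holds a ring of five atoms, in which nitrogen and oxygen are neighbours.

The drawing leaves open what this change costs in energy and where along the path its summit stands. For these, a review can turn only to the calculation. The level is B3LYP-D3(BJ)/def2-SVP in the gas phase, the energies are given in electronic energy and a barrier is counted from the complex of the two partners, unless something else is named. Bond orders are Wiberg bond orders in the IAO basis.

The atoms that must meet stand apart in the two partners, so the pairs to follow are C9 with C3 and O7 with C5. 1% of the way along the stretch of the path in which the bonds change, the electronic energy at B3LYP-D3(BJ)/def2-SVP in the gas phase lies 5.4 kcal/mol above the complex of the two partners; C9-C3 measures 2.73 Å (bond order 0.05), O7-C5 measures 2.53 Å (0.06).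

Where does the transition state lie? The transition state is reached at 43% of the stretch of the path in which the bonds change.

How high is the summit? The calculation gives a 14.1 kcal/mol barrier above the complex of the two partners, in electronic energy at B3LYP-D3(BJ)/def2-SVP in the gas phase. Beside it stands a 17.4 kcal/mol barrier above the complex of the two partners, in electronic energy at ωB97M-V/def2-TZVP//B3LYP-D3(BJ)/def2-SVP in the gas phase.

How far have the forming bonds come at the transition state? At the transition state the two forming bonds stand, on average, at 32% of their change in bond order; under 40% counts as early and over 60% as late, so it is early; the per cent of the stretch measures something else, the place on the way. Along the path the bonds change in one stage.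

The bonds to read once more are C9-C3 and O7-C5, now toward the close of the stretch. 97% of the way along the stretch of the path in which the bonds change, the electronic energy at B3LYP-D3(BJ)/def2-SVP in the gas phase lies 28.5 kcal/mol below the complex of the two partners; C9-C3 measures 1.55 Å (bond order 0.98), O7-C5 measures 1.48 Å (0.95). From the point at 97% of that stretch the energy has 11.7 kcal/mol yet to fall to the minimum at the product end of the path. The calculation finds a reaction energy of -40.2 kcal/mol between the minima at the two ends of the path, in electronic energy at B3LYP-D3(BJ)/def2-SVP in the gas phase.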